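How high is the barrier of this step, when one saddle point can be quoted as several different numbers?

Start with the drawing: `COC(=O)C[C:5]#[N+:7][S-:4].C[C:6](CC#N)=[CH2:8]>>COC(=O)C[C:5]1=[N:7][S:4][C@@:6](C)(CC#N)[CH2:8]1`. C5 is triple-bonded to N7 and carries a methylene linked to the ester group. S4 sits on N7, with the formal negative charge on S4 and the positive one on N7. On the other molecule, C6 carries a methyl group and a cyanomethyl group, while C8 is a bare methylene end. Two new bonds are drawn, C5-C8 and S4-C6. The product is a five-membered ring with a carbon-nitrogen double bond.

The step drawn here, read from left to right, is a 1,3-dipolar cycloaddition of a nitrile sulfide to an alkene.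

The forecaster reasoned that a soft, high-energy dipole would meet this alkene across a small gap. It judged the alkene roughly neutral, with a weak pull from the cyanomethyl group and a weak push from the methyl group. The forecaster expected the two substituents on C6 to add some cost at the forming carbon-sulfur bond. For the overall change, the forecaster mistakenly took the dipole's loss to be only a weak nitrogen-sulfur pi interaction, though as drawn it loses a carbon-nitrogen pi bond; the alkene would give up a carbon-carbon pi bond. A carbon-carbon sigma bond and a carbon-sulfur sigma bond should repay both losses. The forecaster also reasoned that the unstable dipole would make the drop especially strongly negative.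

Now fix the convention: barriers are counted from the separated molecules; unless something else is named they are given in electronic energy, in the gas phase, at ωB97M-V/def2-TZVP//B3LYP-D3(BJ)/def2-SVP. The calculation gives this step a 9.4 kcal/mol barrier in electronic energy above the separated molecules at ωB97M-V/def2-TZVP//B3LYP-D3(BJ)/def2-SVP in the gas phase. The blind forecast of 13.5 kcal/mol for the barrier in electronic energy above the separated molecules at ωB97M-V/def2-TZVP//B3LYP-D3(BJ)/def2-SVP in the gas phase was 4.1 kcal/mol too high.

Take the kinds of energy in turn. First comes a 10.4 kcal/mol barrier in electronic energy with zero-point energy above the separated molecules at ωB97M-V/def2-TZVP//B3LYP-D3(BJ)/def2-SVP in the gas phase. Then we have a 10.1 kcal/mol barrier in enthalpy above the separated molecules at ωB97M-V/def2-TZVP//B3LYP-D3(BJ)/def2-SVP in the gas phase. Free energy comes next, with a 23.1 kcal/mol barrier in free energy (harmonic, 1 atm) above the separated molecules at ωB97M-V/def2-TZVP//B3LYP-D3(BJ)/def2-SVP in the gas phase. Going from electronic energy to free energy (harmonic, 1 atm) at B3LYP-D3(BJ)/def2-SVP in the gas phase raises the barrier, counted from the separated molecules, by 13.7 kcal/mol. Treating the low modes separately brings a 24.1 kcal/mol barrier in free energy (low modes after Grimme, 1 atm) above the separated molecules at ωB97M-V/def2-TZVP//B3LYP-D3(BJ)/def2-SVP in the gas phase.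

The standard state of a free energy is the reference pressure or concentration at which each species is taken to stand, and for dissolved species it is a fixed molar concentration. With that molar reference the step has a 21.2 kcal/mol barrier in free energy (harmonic, 1 M) above the separated molecules at ωB97M-V/def2-TZVP//B3LYP-D3(BJ)/def2-SVP in the gas phase. The low-mode treatment there brings a 22.2 kcal/mol barrier in free energy (low modes after Grimme, 1 M) above the separated molecules at ωB97M-V/def2-TZVP//B3LYP-D3(BJ)/def2-SVP in the gas phase.

Where does the step lead? The step ends with a reaction energy of -46.1 kcal/mol in electronic energy between the minima at the two ends of the path at ωB97M-V/def2-TZVP//B3LYP-D3(BJ)/def2-SVP in the gas phase. The step also has a reaction energy of -37.0 kcal/mol in electronic energy between the minima at the two ends of the path at B3LYP-D3(BJ)/def2-SVP in the gas phase. The step shows a reaction energy of -56.5 kcal/mol in electronic energy between the separate, relaxed molecules of the two sides at ωB97M-V/def2-TZVP//B3LYP-D3(BJ)/def2-SVP in the gas phase. The blind forecast of -50.0 kcal/mol for the reaction energy in electronic energy between the separate, relaxed molecules of the two sides at ωB97M-V/def2-TZVP//B3LYP-D3(BJ)/def2-SVP in the gas phase was 6.5 kcal/mol too high.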